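Take a look at the step, and start with what stands on the atoms that react: `[CH2:8]=[S+:5][O-:1].O=C/[CH:2]=[CH:9]/c1ccco1>>O=C[C@@H:2]1[O:1][S:5][CH2:8][C@H:9]1c1ccco1`. What do you find on the alkene? C2 carries a formyl group, the aldehyde, and one hydrogen; C9 carries a furan ring, joined through the ring carbon next to the furan oxygen, and one hydrogen. So each alkene carbon has one group beyond its hydrogen, and the two groups stand trans across C9-C2 as drawn. And on the other molecule? C8 is a methylene end with two hydrogens, S5 stands in the middle with a formal positive charge, and O1 is the terminal atom with a formal negative charge. No further group stands on that molecule. The step drawn here, read from left to right, is a 1,3-dipolar cycloaddition of a sulfine (a thiocarbonyl oxide) to an alkene.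

Now follow the atoms. Which new bonds do you need? Two bonds form: C8-C9 joins the methylene end to the carbon that bears the furan ring, and O1-C2 joins the terminal oxygen to the carbon that bears the aldehyde group. C9-C2 drops to a single bond, and C8-S5 drops to a single bond as well. S5-O1 is drawn single on both sides. Does anything come apart? No: every pair of atoms bonded on the left is still bonded on the right, and the formal charges on S5 and O1 are gone from the drawn product. What you have on the right is a ring running O1, C2, C9, C8, S5 and back to O1, with sulfur and oxygen bonded to each other inside it. The aldehyde group stays on C2 and the furan ring stays on C9, both as substituents outside that ring, and C2 and C9 are stereocentres as drawn. C8 now stands between S5 and C9. At the saddle point the reacting atoms form a ring of five atoms, and the transition state is endo, with the aldehyde's carbonyl group turned s-trans to the reacting double bond beside it. How far have C8-C9 and O1-C2 come at that point, how high is the climb, and where does this step stand among others of its class?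

At B3LYP-D3(BJ)/def2-SVP in the gas phase: electronic energies, counted from the complex of the two partners; a bond's progress is the share made of its change in Wiberg bond order between the path's two ends. The barrier comes to 21.8 kcal/mol, the reaction energy to -25.1 kcal/mol. At the saddle point C8-C9 measures 2.17 Å (bond order 0.41) and O1-C2 measures 2.13 Å (bond order 0.32). There the two forming bonds have come 37% of their way on the mean; in its class, 299 steps computed alike, the median is 37% and eight of ten lie between 33% and 39%: this step lies inside that span. Up to a reaction energy of -30.6 kcal/mol, their median, these steps make up the more downhill half, with saddle points at a median of 36%; the other half at 38%: in this class the bonds have come less far at the saddle points of the more downhill steps; this step is of the less downhill half. From class to class: of the 87 classes computed alike, the third whose median reaction energies are the most downhill (-107.9 kcal/mol to -31.5 kcal/mol) has its classes' saddle points at a median of 27%, the middle third 39%, the third at the uphill end (-9.5 kcal/mol to +39.7 kcal/mol) 51%; this step's class, at -30.6 kcal/mol, is of the middle third; for related steps textbooks know this direction, the more downhill the earlier the saddle point, as the Hammond postulate. Within 4 points of the median of this step's class: there lie eight of ten or more of its steps, and so much a next step of the class has to allow for; less far the more downhill that next step is. At the more reliable ωB97M-V/def2-TZVP the median reaction energy for this step's class would be about -27 kcal/mol in place of -30.6 kcal/mol.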